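Groups at the reacting atoms, as drawn in `CC(=O)[C:6]#[N+:4][N-:1]C.c1coc([CH:8]=[O:2])n1>>CC(=O)[C:6]1=[N:4][N:1](C)[C@@H:8](c2ncco2)[O:2]1`: an acetyl group sits on C6, a methyl group sits on N1, and C8 carries a hydrogen and an oxazole ring, joined through the ring carbon that lies between the ring oxygen and the ring nitrogen. The step drawn here, read from left to right, is a 1,3-dipolar cycloaddition of a nitrile imine to a carbonyl group. The left-hand molecule `C[N-:1][N+:4]#[C:6]C(C)=O` is the nitrile imine: C6 is triple-bonded to N4, N4 bears the formal plus charge, and N1, single-bonded to N4, bears the formal minus charge. Its partner `[O:2]=[CH:8]c1ncco1` is an aldehyde of oxazole, with C8 double-bonded to O2. The product `CC(=O)[C:6]1=[N:4][N:1](C)[C@@H:8](c2ncco2)[O:2]1` is a neutral five-membered ring built from both molecules. Its ring runs O2, C6, N4, N1, C8. Two bonds are new: C6-O2 forms and N1-C8 forms. O2-C8 drops to a single bond. C6-N4, triple on the reactant side, is a double bond on the product side. Gone as well are the formal charges on N4 and N1. C8 now carries four different groups, namely hydrogen, the oxazole ring, O2 and N1, and the product is drawn with one configuration there. Reaction energies are differences between the separate, relaxed molecules of the two sides; the two levels differ in how the energy is computed, not in the structures: the geometries are those of B3LYP-D3(BJ)/def2-SVP; all energies are electronic energies in the gas phase. This step's reaction energy is -42.5 kcal/mol at B3LYP/def2-SVP and -49.3 kcal/mol at B3LYP-D3(BJ)/def2-SVP; that is a shift of -6.8 kcal/mol. For this class (67 counted steps), the same change of level shifts the reaction energy by -6.0 kcal/mol in the median, by -8.0 kcal/mol to -4.3 kcal/mol in eight of ten; among those counted, this step lies inside that span. For a further step of this class, take 6.0 kcal/mol off its reaction energy at B3LYP/def2-SVP to estimate the one at B3LYP-D3(BJ)/def2-SVP, give or take 2.0 kcal/mol, that span's farthest reach from its median; the margin tells how well the one level can stand in for the other in this class, not how accurate either is. Worked on this step, -42.5 kcal/mol less 6.0 kcal/mol makes -48.5 kcal/mol; at B3LYP-D3(BJ)/def2-SVP the calculation gives -49.3 kcal/mol; the difference, 0.8 kcal/mol, is inside the margin.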